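The open-chain reactant `C/[N:2]=[C:3](C)\[C:7](N)=[CH:8]\O` can be read directly from its drawing. N2 is an imine nitrogen that carries a methyl group and is doubly bonded to C3, which bears a second methyl group. C3 is joined by a single bond to C7, the carbon that holds the amino group, and C7 is doubly bonded to C8, a carbon with one hydrogen and a hydroxyl group. The four labelled atoms thus make up a chain of alternating double and single bonds with nitrogen at one end and the hydroxyl-bearing carbon at the other.

In the product `C[C:3]1=[C:7](N)[CH:8](O)[N:2]1C` the two ends of this chain are joined. The bond C8-N2 forms. C7-C8 drops to a single bond, C7-C3 rises to a double bond, and C3-N2 drops to a single bond. All substituents stay on the atoms that carried them, so the hydroxyl group ends up on a ring carbon next to the methylated nitrogen. At the saddle point the reacting atoms form a ring of four atoms.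

The saddle point and the minima on both sides of it were optimised at B3LYP-D3(BJ)/def2-SVP, and every other treatment discussed below is a single point on those geometries. Two questions are open. How high is the climb to this ring closure? And how does the figure move when the description of the energy is changed?

On conventions, what follows is electronic energy at B3LYP-D3(BJ)/def2-SVP in the gas phase wherever nothing else is named, with each barrier counted from the minimum at the reactant end of the path. For the closure of the chain the calculation gives a barrier of 44.5 kcal/mol in electronic energy above the minimum at the reactant end of the path at B3LYP-D3(BJ)/def2-SVP in the gas phase. The accompanying energy balance of the step is a reaction energy of 14.9 kcal/mol in electronic energy between the minima at the two ends of the path at B3LYP-D3(BJ)/def2-SVP in the gas phase.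

Turning to one of the two other functionals, the calculation gives a barrier of 48.0 kcal/mol in electronic energy above the minimum at the reactant end of the path at M06-2X/def2-TZVP//B3LYP-D3(BJ)/def2-SVP in the gas phase. Against the starting value, going from B3LYP-D3(BJ)/def2-SVP to M06-2X/def2-TZVP//B3LYP-D3(BJ)/def2-SVP, in electronic energy in the gas phase, raises the barrier, counted from the minimum at the reactant end of the path, by 3.5 kcal/mol. The balance of the step then comes out as a reaction energy of 13.9 kcal/mol in electronic energy between the minima at the two ends of the path at M06-2X/def2-TZVP//B3LYP-D3(BJ)/def2-SVP in the gas phase.

With the remaining functional the calculation gives a barrier of 46.0 kcal/mol in electronic energy above the minimum at the reactant end of the path at ωB97M-V/def2-TZVP//B3LYP-D3(BJ)/def2-SVP in the gas phase. In this case going from B3LYP-D3(BJ)/def2-SVP to ωB97M-V/def2-TZVP//B3LYP-D3(BJ)/def2-SVP, in electronic energy in the gas phase, raises the barrier, counted from the minimum at the reactant end of the path, by 1.5 kcal/mol. For the balance between open chain and ring the calculation gives a reaction energy of 12.9 kcal/mol in electronic energy between the minima at the two ends of the path at ωB97M-V/def2-TZVP//B3LYP-D3(BJ)/def2-SVP in the gas phase.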